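The dipole `C=CC[N+:1](=[CH2:8])[O-:6]` has three atoms in play. N1 in the middle carries the allyl group and the formal positive charge, O6 carries the formal negative charge, and C8 is a methylene end joined to N1 by a double bond. The alkene `C1CC([CH:5]=[CH2:9])C1` has two different ends: C9 is a methylene end with two hydrogens, and C5 bears one hydrogen and the cyclobutyl group. The cyclobutyl group thus stands directly on a reacting atom, and the allyl group stands next to both reacting atoms of the dipole.

Two bonds form in every case, one at C8 and one at O6, and the alkene can meet them in two ways. In the first, C8 bonds to C5 and O6 bonds to C9, as in `C=CC[N+:1](=[CH2:8])[O-:6].C1CC([CH:5]=[CH2:9])C1>>C=CC[N:1]1[CH2:8][C@H:5](C2CCC2)[CH2:9][O:6]1`, with `C=CC[N:1]1[CH2:8][C@H:5](C2CCC2)[CH2:9][O:6]1` as the product. In the second, C8 bonds to C9 and O6 bonds to C5, with `C=CC[N:1]1[CH2:8][CH2:9][C@H:5](C2CCC2)[O:6]1` as the product or `C=CC[N:1]1[CH2:8][CH2:9][C@@H:5](C2CCC2)[O:6]1`, drawn with the opposite configuration at C5. These are mirror images, and since the reactants are achiral, each path that joins O6 to C5 gives both. Either way C8-N1 drops to a single bond, C5-C9 drops to a single bond, and the product holds a five-membered ring containing N1, C8, C5, C9 and O6. Each way of joining the ends exists in an endo and an exo form. The four paths are named the endo substituted carbon at carbon path, the endo substituted carbon at oxygen path, the exo substituted carbon at carbon path and the exo substituted carbon at oxygen path.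

The forecaster reasoned that the cyclobutyl group would act as a weak electron donor and would enlarge the orbital coefficient on C9. The forecaster thought that O6 would be the nucleophilic end of the dipole and that C8 would be its electrophilic end. The best orbital match should then pair C8 with C9 and O6 with C5. The forecaster argued that a bond between two unsubstituted carbons would be the least encumbered way to start the ring. The forecaster expected that both paths with the substituted carbon at carbon would lie above both paths with the substituted carbon at oxygen. The forecaster expected that exo would lie below endo in each pair, since the endo approach should pay a penalty for a saturated secondary alkyl group with no compensating orbital gain.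

Unless something else is named, an energy here is an electronic energy at ωB97M-V/def2-TZVP on geometries from B3LYP-D3(BJ)/def2-SVP in the gas phase and a barrier is counted from the separated molecules. The blind forecast that the barriers would rise in the order the exo substituted carbon at oxygen path, the endo substituted carbon at oxygen path, the exo substituted carbon at carbon path and the endo substituted carbon at carbon path holds as far as the calculation tells them apart: in rising order of the barrier in electronic energy above the separated molecules at ωB97M-V/def2-TZVP//B3LYP-D3(BJ)/def2-SVP in the gas phase: the exo substituted carbon at oxygen path, 10.2 kcal/mol; the endo substituted carbon at oxygen path, 11.5 kcal/mol; the endo substituted carbon at carbon path, 12.7 kcal/mol, and the exo substituted carbon at carbon path, 13.6 kcal/mol, about the same.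

Each path passes through a transition state in which the reacting atoms form a ring of five atoms. For the progress of the new bonds, the bond orders are of Wiberg's kind, in the IAO basis, at B3LYP-D3(BJ)/def2-SVP. One optimised structure shows lengths of 2.16 Å for C8-C5 and 2.12 Å for O6-C9 at the transition state of the endo substituted carbon at carbon path. Here C8-C5 stands at 41% of its change in bond order, and O6-C9 stands at 36% of its change in bond order. A second shows lengths of 2.16 Å for C8-C9 and 2.19 Å for O6-C5 at the transition state of the endo substituted carbon at oxygen path. In this structure C8-C9 stands at 41% of its change in bond order, and O6-C5 stands at 33% of its change in bond order. A third shows lengths of 2.14 Å for C8-C5 and 2.13 Å for O6-C9 at the transition state of the exo substituted carbon at carbon path. There C8-C5 stands at 42% of its change in bond order, and O6-C9 stands at 38% of its change in bond order. The remaining one shows lengths of 2.16 Å for C8-C9 and 2.20 Å for O6-C5 at the transition state of the exo substituted carbon at oxygen path. For this structure C8-C9 stands at 40% of its change in bond order, and O6-C5 stands at 33% of its change in bond order. The transition state is early in all four paths.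

Across the series the calculation gives a range of 3.4 kcal/mol between the lowest and the highest value of the barrier in electronic energy above the separated molecules at ωB97M-V/def2-TZVP//B3LYP-D3(BJ)/def2-SVP in the gas phase in the series. The exo substituted carbon at oxygen path is favoured over the endo substituted carbon at oxygen path, of the paths computed. As a gap, the barrier in electronic energy above the separated molecules at ωB97M-V/def2-TZVP//B3LYP-D3(BJ)/def2-SVP in the gas phase of the endo substituted carbon at oxygen path lies 1.3 kcal/mol above that of the exo substituted carbon at oxygen path. Across the two ways of joining the ends, the barrier in electronic energy above the separated molecules at ωB97M-V/def2-TZVP//B3LYP-D3(BJ)/def2-SVP in the gas phase of the endo substituted carbon at carbon path lies 2.5 kcal/mol above that of the exo substituted carbon at oxygen path, and the barrier in electronic energy above the separated molecules at ωB97M-V/def2-TZVP//B3LYP-D3(BJ)/def2-SVP in the gas phase of the exo substituted carbon at carbon path lies 3.4 kcal/mol above that of the exo substituted carbon at oxygen path.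

The ring products come next. In rising order of the reaction energy in electronic energy between the separate, relaxed molecules of the two sides at ωB97M-V/def2-TZVP//B3LYP-D3(BJ)/def2-SVP in the gas phase: the endo substituted carbon at oxygen path, -37.4 kcal/mol, and the exo substituted carbon at oxygen path, -37.4 kcal/mol, about the same; the endo substituted carbon at carbon path, -34.4 kcal/mol, and the exo substituted carbon at carbon path, -34.4 kcal/mol, about the same. Does the reaction energy go along with the barrier here?

Among the four paths, in every pair that differs in both, the lower barrier in electronic energy above the separated molecules at ωB97M-V/def2-TZVP//B3LYP-D3(BJ)/def2-SVP in the gas phase goes with the lower reaction energy between the separate, relaxed molecules of the two sides; in one further pair the barrier differs though the reaction energy does not.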